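`CS(=O)(=O)[N:3]=[N+:4]=[N-:9].CC(C)(C)OC[C:5]#[CH:8]`

Notes to self on this azide and alkyne pair; start with who sits where. On the azide, N3 carries the methylsulfonyl group: its sulfur is bound to N3 and to a methyl group, and it has two oxygens on it. N4 is the central nitrogen with the formal plus charge, and N9 is the outer nitrogen with the formal minus charge and no substituent. On the alkyne, C8 is the end carbon and carries the one alkyne hydrogen. C5 carries a methylene, and that methylene leads to an ether oxygen with a tert-butyl group on its far side. The step as drawn: `CS(=O)(=O)[N:3]=[N+:4]=[N-:9].CC(C)(C)OC[C:5]#[CH:8]>>CC(C)(C)OC[c:5]1[n:9][n:4][n:3](S(C)(=O)=O)[cH:8]1`. The step drawn here, read from left to right, is a 1,3-dipolar cycloaddition of an azide to an alkyne.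

Reading the labels across the arrow, N3 binds C8 and N9 binds C5, so N3-C8 and N9-C5 are the two new bonds. The molecule on the right holds a five-membered ring. Going round it by label: C5, N9, N4, N3, C8, and back to C5. The methylsulfonyl group stays on N3, the ether arm stays on C5, and C8 keeps its hydrogen. C8-C5 is the alkyne triple bond on the left and a ring bond on the right, and N4-N9 goes from the azide chain into the same ring. Every atom on the left turns up on the right.

Three questions stay open, and I take them along the path from the reactant end. For the numbers below, keep in mind that what follows is electronic energy at B3LYP-D3(BJ)/def2-SVP in the gas phase wherever nothing else is named, with each barrier counted from the complex of the two partners. Likewise, by bond order is meant the Wiberg bond order in the IAO basis, by charge the IAO charge.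

Where does the transition state lie? The transition state lies at 28% of the stretch of the path in which the bonds change. The pairs to watch are N3 with C8 and N9 with C5: 28% into the stretch of the path in which the bonds change, the electronic energy at B3LYP-D3(BJ)/def2-SVP in the gas phase stands at 24.0 kcal/mol above the complex of the two partners; N3-C8 is 2.18 Å long (bond order 0.27), N9-C5 is 2.20 Å long (0.29).

How high is the climb to it? The calculation finds a barrier in electronic energy above the complex of the two partners at B3LYP-D3(BJ)/def2-SVP in the gas phase that comes to 24.0 kcal/mol, and beside it stands a barrier in electronic energy above the complex of the two partners at ωB97M-V/def2-TZVP//B3LYP-D3(BJ)/def2-SVP in the gas phase that comes to 25.7 kcal/mol.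

Do N3-C8 and N9-C5 change together or one after the other? Along the path N3-C8 and N9-C5 change together. At the transition state, N3-C8 and N9-C5 are about equally far along. Taking each bond on its own, N3-C8 is half changed at 52% of the stretch of the path in which the bonds change, and N9-C5 is half changed at 52% of that stretch.

Then back to N3, C8, N9 and C5: 96% into the stretch of the path in which the bonds change, the electronic energy at B3LYP-D3(BJ)/def2-SVP in the gas phase stands at 38.6 kcal/mol below the complex of the two partners; N3-C8 is 1.42 Å long (bond order 1.16), N9-C5 is 1.40 Å long (1.24). Note that at 96% of that stretch the path is not yet at its end: the energy there lies 20.1 kcal/mol above the minimum at the product end of the path. For the step as a whole the calculation gives a -58.7 kcal/mol reaction energy in electronic energy between the minima at the two ends of the path at B3LYP-D3(BJ)/def2-SVP in the gas phase.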